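`c1cc([C:6](c2ccoc2)=[CH:4][CH2:9][N:8]=[N+:3]=[N-:2])co1`

Two bonds are at stake, N2-C6 and N8-C9, in this reaction: `c1cc([C:6](c2ccoc2)=[CH:4][CH2:9][N:8]=[N+:3]=[N-:2])co1>>c1cc([C:6](c2ccoc2)([N:2]=[N+:3]=[N-:8])[CH:4]=[CH2:9])co1`.

As drawn, from left to right, this step is a [3,3]-sigmatropic shift of an allylic azide (Winstein rearrangement).

What is the reactant? Its carbon chain runs C6, C4, C9, with a double bond between C6 and C4 and a methylene group at C9. The azide group hangs on C9 through N8 and runs on through N3 to the terminal nitrogen N2. As drawn, N3 carries the positive formal charge and N2 the negative one.

What sits at the reacting carbons? C6 bears two furan rings and carries no hydrogen. C4 bears one hydrogen and C9 two.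

Which bonds change, and how? N8-C9 breaks, and C9 loses its nitrogen. N2-C6 forms, joining the terminal nitrogen of the azide group to the carbon that holds the two rings. Along the carbon chain, C4-C6 drops to a single bond and C9-C4 rises to a double bond.

What is new in the product? C6 has become a carbon with four neighbours: the two rings, C4 and N2. C4 and C9 make up a vinyl group with C9 as its terminal methylene. N2 is the nitrogen on carbon, and N8 is the terminal nitrogen with the negative formal charge.

Gas phase, electronic energies, barriers from the reactant at its lowest located minimum; the geometries come from B3LYP-D3(BJ)/def2-SVP. This step's barrier is 27.1 kcal/mol at B3LYP-D3(BJ)/def2-SVP and 24.9 kcal/mol at B3LYP-D3(BJ)/def2-TZVP: it moves by -2.2 kcal/mol. The median move among 141 steps of its class computed alike is -2.2 kcal/mol; eight of ten of those steps lie between -2.7 kcal/mol and -1.6 kcal/mol: this step lies inside that span. For a next step computed alike, put the B3LYP-D3(BJ)/def2-TZVP barrier at the B3LYP-D3(BJ)/def2-SVP barrier plus the class's median, allowance 0.6 kcal/mol: eight of ten or more of the steps counted came within the allowance. Left as they are, this step's two barriers are 2.2 kcal/mol apart; the class's median added gives a sum of 24.9 kcal/mol, 0.0 kcal/mol away: within the allowance. This step is itself among the 141 steps counted.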